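`C[C:5]([CH3:2])=[C:9](C)[N-:8][N+:10]#[C:6]C(F)(F)F`

Student: When H2 moves from C2 to C6 in this nitrile imine, what does the path look like and how high is the barrier?

Tutor: Let us start with the two bonds that the drawing asks for: H2-C6 forms and H2-C2 breaks, in the step `C[C:5]([CH3:2])=[C:9](C)[N-:8][N+:10]#[C:6]C(F)(F)F>>C[C:5](=[CH2:2])/[C:9](C)=[N:8]\[N:10]=[CH:6]\C(F)(F)F`. As drawn, from left to right, this step is a [1,6] shift of hydrogen from a methyl group, cis to the dipole on the far carbon of the vinyl group, to the nitrile carbon of an N-vinyl nitrile imine, giving an azine. This shift is one of two rival steps of this nitrile imine, and this calculation does not show it to beat the other, ring closure to a 4H-pyrazole.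

Now read the reactant atom by atom. C2 is a methyl carbon carrying H2, and it hangs on C5. C5 bears a further methyl group and is double-bonded to C9. C9 bears a methyl group of its own and is joined to N8, which carries the formal negative charge. N8 is joined to N10, which carries the formal positive charge, and N10 is triply bonded to C6. C6 bears the trifluoromethyl group and has no hydrogen in the reactant. The two carbons that trade H2 are C2 and C6, and the chain between them runs through C5, C9, N8 and N10.

Read the product the same way. C6 carries the former H2 and is double-bonded to N10, and the formal charges on N8 and N10 are gone. C2-C5 rises to a double bond, so C2 is a methylene end in the product. C9-N8 rises to a double bond. C5-C9 drops to a single bond. The methyl groups on C5 and C9 and the trifluoromethyl group on C6 stay where they are.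

With both structures read, we can follow H2 along the path. Unless something else is named, barriers are counted from the minimum at the reactant end of the path and given in electronic energy, in the gas phase, at B3LYP-D3(BJ)/def2-SVP. Bond orders are Wiberg bond orders in the IAO basis. The path runs in one stage.

Look at H2 between C2 and C6: 50% into the stretch of the path in which the bonds change, the electronic energy at B3LYP-D3(BJ)/def2-SVP in the gas phase stands at 18.7 kcal/mol above the minimum at the reactant end of the path; H2-C6 is 1.46 Å long (bond order 0.34), H2-C2 is 1.27 Å long (0.58).

Where on the way from C2 to C6 does the transition state of H2 lie? The transition state comes at 52% of the stretch of the path in which the bonds change. Judged by how far the bond changes have come at the transition state, 44% on average (under 40% early, over 60% late), the transition state is central; the per cent of the stretch says where it lies on the way, which is another measure.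

How high is the barrier for H2 to pass from C2 to C6? In the calculation, H2 meets a barrier of 18.9 kcal/mol at B3LYP-D3(BJ)/def2-SVP in the gas phase, in electronic energy, above the minimum at the reactant end of the path. Beside it, for H2 again, stands a barrier of 22.2 kcal/mol at ωB97M-V/def2-TZVP//B3LYP-D3(BJ)/def2-SVP in the gas phase, in electronic energy, above the minimum at the reactant end of the path.

Stay with H2, C2 and C6 once more: 75% into the stretch of the path in which the bonds change, the electronic energy at B3LYP-D3(BJ)/def2-SVP in the gas phase stands at 8.5 kcal/mol above the minimum at the reactant end of the path; H2-C6 is 1.13 Å long (bond order 0.79), H2-C2 is 1.72 Å long (0.12).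

The point at 75% of that stretch is not the path's end: its energy stands 35.7 kcal/mol above the minimum at the product end of the path. The step as a whole has a -27.2 kcal/mol reaction energy at B3LYP-D3(BJ)/def2-SVP in the gas phase, in electronic energy, between the minima at the two ends of the path.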